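Start with the groups on the reacting atoms in `CC(C)C[C:6](=[CH2:9])[CH2:7][O:3][C:1](C(F)(F)F)=[NH:4]>>CC(C)C[C:6]([CH2:9][NH:4][C:1](C(F)(F)F)=[O:3])=[CH2:7]`. C1 carries the trifluoromethyl group, and O3 links C1 to C7. C6 carries the isobutyl group and stands between the two methylene ends, C7 and C9.

The step drawn here, read from left to right, is a [3,3]-sigmatropic rearrangement of an allylic imidate to an amide (the Overman type).

What changes? N4-C9 forms and O3-C7 breaks. C1-O3 rises to a double bond and N4-C1 drops to a single bond. C7-C6 rises to a double bond and C6-C9 drops to a single bond. At the transition state the reacting atoms form a ring of six atoms, a chair.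

What would you forecast from the structures alone? The forecaster reasoned that the trifluoromethyl group would make N4 less willing to bond to C9. It reasoned that the same group would also weaken O3-C7. It expected these two effects to cancel roughly. The isobutyl group should lower the barrier only slightly. The forecaster thought that turning the imidate into an amide would be strongly favorable. It also expected extra stabilization in the amide. The forecaster inferred a barrier and a reaction energy from this reasoning.

How high is the climb? The level is ωB97M-V/def2-TZVP//B3LYP-D3(BJ)/def2-SVP in the gas phase, the energies are given in electronic energy and a barrier is counted from the reactant at its lowest located minimum, unless something else is named. The calculation gives a barrier of 38.2 kcal/mol in electronic energy above the reactant at its lowest located minimum at ωB97M-V/def2-TZVP//B3LYP-D3(BJ)/def2-SVP in the gas phase. The blind forecast of 27.0 kcal/mol for the barrier in electronic energy above the reactant at its lowest located minimum at ωB97M-V/def2-TZVP//B3LYP-D3(BJ)/def2-SVP in the gas phase lies 11.2 kcal/mol under the calculated value.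

Now change the kind of energy. With zero-point energy you get a barrier of 36.8 kcal/mol in electronic energy with zero-point energy above the reactant at its lowest located minimum at ωB97M-V/def2-TZVP//B3LYP-D3(BJ)/def2-SVP in the gas phase. Enthalpy comes to a barrier of 36.5 kcal/mol in enthalpy above the reactant at its lowest located minimum at ωB97M-V/def2-TZVP//B3LYP-D3(BJ)/def2-SVP in the gas phase. Next stands a barrier of 38.0 kcal/mol in free energy (harmonic, 1 atm) above the reactant at its lowest located minimum at ωB97M-V/def2-TZVP//B3LYP-D3(BJ)/def2-SVP in the gas phase. The other standard state gives a barrier of 38.0 kcal/mol in free energy (harmonic, 1 M) above the reactant at its lowest located minimum at ωB97M-V/def2-TZVP//B3LYP-D3(BJ)/def2-SVP in the gas phase.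

What is the treatment of low modes after Grimme? It places the entropy of each vibration between that of a harmonic oscillator and that of a free rotor, closer to the rotor the softer the vibration. With it you get a barrier of 37.6 kcal/mol in free energy (low modes after Grimme, 1 atm) above the reactant at its lowest located minimum at ωB97M-V/def2-TZVP//B3LYP-D3(BJ)/def2-SVP in the gas phase. Its other standard state gives a barrier of 37.6 kcal/mol in free energy (low modes after Grimme, 1 M) above the reactant at its lowest located minimum at ωB97M-V/def2-TZVP//B3LYP-D3(BJ)/def2-SVP in the gas phase.

Now keep the geometries and change the method. Level after level on the same structures (the saddle point and the minima on both sides, from B3LYP-D3(BJ)/def2-SVP), the barrier in electronic energy above the reactant at its lowest located minimum in the gas phase reads 33.4 kcal/mol at B3LYP-D3(BJ)/def2-SVP, 31.3 kcal/mol at B3LYP-D3(BJ)/6-31G(d), 31.8 kcal/mol at B3LYP-D3(BJ)/def2-TZVP and 38.2 kcal/mol at ωB97M-V/def2-TZVP. Against the geometry's own level, from B3LYP-D3(BJ)/def2-SVP to B3LYP-D3(BJ)/6-31G(d)//B3LYP-D3(BJ)/def2-SVP the barrier, counted from the reactant at its lowest located minimum, falls by 2.1 kcal/mol; both barriers are in electronic energy in the gas phase. Likewise, from B3LYP-D3(BJ)/def2-SVP to B3LYP-D3(BJ)/def2-TZVP//B3LYP-D3(BJ)/def2-SVP the barrier, counted from the reactant at its lowest located minimum, falls by 1.6 kcal/mol; both barriers are in electronic energy in the gas phase.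

What does a surrounding continuum do? The barrier, counted from the reactant at its lowest located minimum, falls by 1.4 kcal/mol on the way from the gas phase into a conductor-like polarizable continuum model of toluene, at B3LYP-D3(BJ)/def2-SVP, in electronic energy. With the second model of that solvent, the barrier, counted from the reactant at its lowest located minimum, falls by 1.6 kcal/mol on the way from the gas phase into the SMD (solvation model based on density) continuum model of toluene, at B3LYP-D3(BJ)/def2-SVP, in electronic energy. Turn to the other solvent: the barrier, counted from the reactant at its lowest located minimum, falls by 2.7 kcal/mol on the way from the gas phase into a conductor-like polarizable continuum model of acetonitrile, at B3LYP-D3(BJ)/def2-SVP, in electronic energy. Its second model completes the set: the barrier, counted from the reactant at its lowest located minimum, falls by 3.0 kcal/mol on the way from the gas phase into the SMD (solvation model based on density) continuum model of acetonitrile, at B3LYP-D3(BJ)/def2-SVP, in electronic energy.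

Where does the step lead? The path ends with a -15.6 kcal/mol reaction energy in electronic energy between the minima at the two ends of the path at ωB97M-V/def2-TZVP//B3LYP-D3(BJ)/def2-SVP in the gas phase. The geometry's own level has a -17.3 kcal/mol reaction energy in electronic energy between the minima at the two ends of the path at B3LYP-D3(BJ)/def2-SVP in the gas phase. The calculation also finds a -17.5 kcal/mol reaction energy in electronic energy between the reactant and the product, each at its lowest located minimum at ωB97M-V/def2-TZVP//B3LYP-D3(BJ)/def2-SVP in the gas phase. The blind forecast of -17.0 kcal/mol for the reaction energy in electronic energy between the reactant and the product, each at its lowest located minimum at ωB97M-V/def2-TZVP//B3LYP-D3(BJ)/def2-SVP in the gas phase lies 0.5 kcal/mol over the calculated value and counts as a hit.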